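The step as drawn: `c12nc(N)[nH]c(=O)c2ncn1[C@H]1[C@@]([C:4]#[CH:2])([C@H](O)[C@@H](CO)O1)O.C1([N:8]=[N+:9]=[N-:6])CCCCC1>>[C@H]1(CO)O[C@H]([C@@](O)([c:4]2[cH:2][n:8](C3CCCCC3)[n:9][n:6]2)[C@@H]1O)n1c2c(c([nH]c(N)n2)=O)nc1`. Read the groups off the structures. In the substrate, C2 is the alkyne carbon that bears a single hydrogen. Its neighbour C4 is bonded to a carbon of the sugar ring, and that ring carbon also carries a hydroxyl group. In the cyclohexyl azide, N8 bears the cyclohexyl ring, N9 is the central nitrogen, and N6 is the terminal nitrogen. The azide's three nitrogens form an unbranched chain. As drawn, the step is a cycloaddition of an azide to a terminal alkyne that gives the 1,4-triazole. The drawn product holds a five-membered ring of two carbons and three nitrogens. C2-N8 and C4-N6 are its new bonds, with N8 on the hydrogen-bearing carbon and N6 on the carbon attached to the sugar. Behind both geometries and energies stands OrbMol v2, which is a neural network potential. The potential was fitted to ωB97M-V with def2-TZVPD. Geometries and energies both include a correction from a small network taught on like steps at the potential's target DFT level.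

The structures give the connections and leave the rest open. One new bond involves a carbon with only a hydrogen on it, the other a carbon attached to the sugar. Do the two contacts differ at the transition state? What has to be known is the distance across each. C4-N6 in the transition structure, 2.19 Å, is longer than C2-N8, 2.12 Å. For comparison, the calculation places C2-N8 at 1.35 Å at the product end, beside a C4-N6 length of 1.36 Å at the product end.

That leaves the energy, and a sceptic asks for its footing.

Counting starts at the separated molecules, in gas-phase electronic energy.

How high is the saddle point? The calculation arrives at a barrier that comes to 12.4 kcal/mol. And where does the step finish? Computed for the whole step is a -84.8 kcal/mol reaction energy between the separate, relaxed molecules of the two sides. The path was followed from a single initial conformer.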